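Look first at the named atoms in the reaction as drawn: `c1(ccc(cc1)S(=O)(N1[C@H]([C@@H]2[C@H](OC(C)(C)O2)[C@H:3]([CH2:2]1)[O:6][C:5](=[O:4])C)C(=O)NO)=O)OCC#CC>>O(CC#CC)c1ccc(cc1)S(=O)(=O)N1[C@@H](C(=O)NO)[C@@H]2[C@H](OC(C)(O2)C)[CH:3]=[CH:2]1.[C:5]([OH:4])(C)=[O:6]`. What sits on them? C3 is a ring carbon that carries the acetate through O6. That oxygen is bonded to the carbonyl carbon C5, and C5 carries O4 as its carbonyl oxygen. Next to C3 stands C2, a ring methylene carbon bonded to the sulfonamide nitrogen, and H2 is one of its two hydrogens. The other ring neighbour of C3 belongs as well to a five-membered ring that holds two oxygens. This is a loss of acetic acid from an acetate.

Which bonds have to change? O4-H2 forms, while C3-O6 and C2-H2 break. C2-C3 becomes a double bond, C5-O4 becomes single and O6-C5 becomes double.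

What would you expect from the structures alone? The forecaster expected C3-O6 to stretch ahead of the proton transfer and C3 to take on some cationic character. It reasoned that a secondary centre at C3 should lower the barrier, but that the oxygen on its neighbour should offset part of that gain. The forecaster thought that the sulfonyl group should make H2 somewhat more acidic and that the new double bond should gain conjugation with the nitrogen lone pair. The forecaster concluded that the barrier should lie near that of a simple secondary acetate, or slightly above it. The forecaster pictured H2 between C2 and O4 and slightly closer to O4.

Now compare the structures. In the reactant you see C3-O6 at 1.44 Å at the path's start and C2-H2 at 1.09 Å in the path's first minimum. And the transition state? The calculation finds lengths of 1.20 Å for O4-H2 and 1.90 Å for C3-O6 and 1.43 Å for C2-H2 in the transition state. The guess of 1.25 Å for O4-H2 turned out 0.05 Å too long. As for the carbon-oxygen bond at C3, the forecast of 2.10 Å for C3-O6 proved 0.20 Å too long.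

Now the bonding itself: GFN2-xTB supplied the Wiberg bond orders. The transition state carries O4-H2 with a bond order of 0.46 in the transition structure, C3-O6 with a bond order of 0.39 and C2-H2 with a bond order of 0.37. Look also at the acetate and at C2-C3, where you find C5-O4 with a bond order of 1.38, O6-C5 with a bond order of 1.49 and C2-C3 with a bond order of 1.33.

Now you need an energy. The origin of the structures and energies is OrbMol v2 (a neural network potential). The potential was trained to match ωB97M-V in def2-TZVPD. A small network taught on like steps at the potential's target DFT level corrected the electronic energies. The zero is the reactant-side minimum, with gas-phase electronic energy. How high is this step? It comes with an activation barrier of 51.5 kcal/mol. The blind forecast of 47.0 kcal/mol for the barrier proved 4.5 kcal/mol too low. And the products? For them, the calculation reports a reaction energy that comes to 11.5 kcal/mol from start to end of the path, where the products remain together as one complex. The path was traced from one initial conformer. Zero-point energy is left out of the electronic energies, and a hydrogen moves in this step.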